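Six reacting atoms form the ring at the transition state. Four come from the diene `Br/[CH:1]=[CH:4]/[CH:9]=[CH2:3]`: C1, C4, C9 and C3. Two come from `NC(=O)[CH:8]=[CH2:6]`: C8 and C6. I mark the groups. Bromine stands on C1. The amide group stands on C8. C3 and C6 are the two methylene ends.

Two bonds form, and I can pair the ends in two ways. Either C3-C6 and C1-C8 form, or C3-C8 and C1-C6 form. In the ortho pairing, C1-C8 is a new bond, and the carbons bearing bromine and the amide group are neighbours in the product ring. In the meta pairing, C1-C6 is a new bond, and C6 lies between those two carbons. The remaining changes are common to both pairings. C9-C4 rises to a double bond. C3-C9, C4-C1 and C6-C8 each drop to a single bond.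

Each pairing then goes by two names, endo and exo. That gives four paths. I write the endo ortho path out in full: `Br/[CH:1]=[CH:4]/[CH:9]=[CH2:3].NC(=O)[CH:8]=[CH2:6]>>NC(=O)[C@@H:8]1[C@H:1](Br)[CH:4]=[CH:9][CH2:3][CH2:6]1`. The exo meta path ends in `NC(=O)[C@H]1CC=C[C@H](Br)C1`, the exo ortho path in `NC(=O)[C@H]1CCC=C[C@@H]1Br`, and the endo meta path in `NC(=O)[C@H]1CC=C[C@@H](Br)C1`.

Now I have my questions. How far has each new bond come at each transition state? How high is each barrier? Do the two names matter within the ortho pairing? Do the two pairings stand apart?

I need a measure of progress. Here, bond orders are Wiberg bond orders in the IAO basis, at B3LYP-D3(BJ)/def2-SVP.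

I start with the endo ortho path. Its saddle point has lengths of 2.10 Å for C3-C6 and 2.44 Å for C1-C8 at the transition state of the endo ortho path. C3-C6 stands at 44% of its change in bond order, and C1-C8 stands at 26% of its change in bond order. This geometry has a height. I fix the terms for it now. Unless something else is named, an energy here is an electronic energy at ωB97M-V/def2-TZVP on geometries from B3LYP-D3(BJ)/def2-SVP in the gas phase, and a barrier is counted from the separated molecules. The endo ortho path has a 16.0 kcal/mol barrier in electronic energy above the separated molecules at ωB97M-V/def2-TZVP//B3LYP-D3(BJ)/def2-SVP in the gas phase on the endo ortho path.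

I turn to the exo meta path, with its other pairing. Its saddle point shows lengths of 2.36 Å for C3-C8 and 2.14 Å for C1-C6 at the transition state of the exo meta path. C3-C8 stands at 30% of its change in bond order, and C1-C6 stands at 40% of its change in bond order. This path has a 16.9 kcal/mol barrier in electronic energy above the separated molecules at ωB97M-V/def2-TZVP//B3LYP-D3(BJ)/def2-SVP in the gas phase on the exo meta path.

Back to the ortho pairing, under the other name. The optimised structure has lengths of 2.09 Å for C3-C6 and 2.45 Å for C1-C8 at the transition state of the exo ortho path. C3-C6 stands at 43% of its change in bond order, and C1-C8 stands at 27% of its change in bond order. This path comes to a 15.5 kcal/mol barrier in electronic energy above the separated molecules at ωB97M-V/def2-TZVP//B3LYP-D3(BJ)/def2-SVP in the gas phase on the exo ortho path.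

Last comes the endo meta path. Its saddle point shows lengths of 2.34 Å for C3-C8 and 2.17 Å for C1-C6 at the transition state of the endo meta path. C3-C8 stands at 31% of its change in bond order, and C1-C6 stands at 39% of its change in bond order. This path has a 17.6 kcal/mol barrier in electronic energy above the separated molecules at ωB97M-V/def2-TZVP//B3LYP-D3(BJ)/def2-SVP in the gas phase on the endo meta path.

I have all four barriers now. I set the two ortho paths side by side. The barrier in electronic energy above the separated molecules at ωB97M-V/def2-TZVP//B3LYP-D3(BJ)/def2-SVP in the gas phase of the exo ortho path and that of the endo ortho path lie 0.5 kcal/mol apart, which counts as about the same. On a winner between them, the exo ortho path and the endo ortho path lie too close to name a winner. Next I set the meta paths beside the exo ortho path. From the exo meta path to the exo ortho path the barrier in electronic energy above the separated molecules at ωB97M-V/def2-TZVP//B3LYP-D3(BJ)/def2-SVP in the gas phase goes down by 1.4 kcal/mol, from 16.9 kcal/mol to 15.5 kcal/mol. From the endo meta path to the exo ortho path the barrier in electronic energy above the separated molecules at ωB97M-V/def2-TZVP//B3LYP-D3(BJ)/def2-SVP in the gas phase goes down by 2.1 kcal/mol, from 17.6 kcal/mol to 15.5 kcal/mol. The two meta paths go side by side as well: the barrier in electronic energy above the separated molecules at ωB97M-V/def2-TZVP//B3LYP-D3(BJ)/def2-SVP in the gas phase on the exo meta path, 16.9 kcal/mol, and that on the endo meta path, 17.6 kcal/mol, are about the same. Across all four, I note a range of 2.1 kcal/mol between the lowest and the highest value of the barrier in electronic energy above the separated molecules at ωB97M-V/def2-TZVP//B3LYP-D3(BJ)/def2-SVP in the gas phase in the series.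

What sets the transition states apart? I take one question at a time. Within the endo ortho ring, which new bond has come further? At the transition state of the endo ortho path, C1-C8 is less advanced than C3-C6. How do the two new bonds compare in length in the exo ortho ring? C1-C8 at the transition state of the exo ortho path, 2.45 Å, is longer than C3-C6, 2.09 Å. And in the meta rings? C1-C6 at the transition state of the exo meta path, 2.14 Å, is shorter than C3-C8, 2.36 Å. C3-C8 at the transition state of the endo meta path, 2.34 Å, is longer than C1-C6, 2.17 Å. Where do all four stand on the way from the separated molecules to the products? The transition state is early in all four paths.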